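`CC1(C)O[C:3](C)(C)[CH:6]1[OH:1]`

Start with the bonds that have to change: C3-H1 forms, O1-H1 breaks and C3-C6 breaks. You can read all three off this reaction: `CC1(C)O[C:3](C)(C)[CH:6]1[OH:1]>>CC(C)(O[CH:3](C)C)[CH:6]=[O:1]`. A class means here the same pattern of bonds that form, break or change their order, between the same elements; its members are steps of two public data sets, computed anew.

What do you have on the left? An oxetane: a four-membered ring of one oxygen and three carbons. Walk round it with me. The ring oxygen is bonded to C3 and to an unlabelled carbon, and each of these two carbons bears two methyl groups. C6, the third ring carbon, is bonded to both of them and carries one hydrogen and a hydroxyl group, which is O1 with H1 on it.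

What sits at the reacting atoms? C3 has no hydrogen at all: its four neighbours are the ring oxygen, C6 and two methyl groups. O1 has only C6 and H1.

So what has to change? In this one step O1-H1 breaks and C3-H1 forms, C3-C6 breaks, and C6-O1 rises to a double bond. At the saddle point, the reacting atoms H1, C3, C6 and O1 form a ring of four atoms.

And what do you get on the right? An open chain, with the drawn ring gone. C6 is now an aldehyde carbon, and C3 is the middle carbon of an isopropyl group on the ether oxygen.

Counted from the minimum at the reactant end of the path: electronic energies, gas phase, geometries from B3LYP-D3(BJ)/def2-SVP throughout. This step's barrier reads 81.2 kcal/mol at M06-2X/def2-TZVP and 81.3 kcal/mol at ωB97M-V/def2-TZVP, a move by +0.1 kcal/mol. The 194 steps of its class computed alike show -0.3 kcal/mol in the median for that change, eight of ten between -1.2 kcal/mol and 0.0 kcal/mol: this step lies over the upper end of that span. A small median move, -0.3 kcal/mol: what counts on a next step of this class computed alike is the allowance, 0.9 kcal/mol around the barrier at M06-2X/def2-TZVP with the median added: it held in eight of ten or more of these steps. On this step itself 81.2 kcal/mol with the median added gives 80.9 kcal/mol, 0.4 kcal/mol from the 81.3 kcal/mol at ωB97M-V/def2-TZVP: within that allowance; the allowance is the longer of the span's two sides, so a step beyond the span's nearer end can still lie within the allowance; with nothing added the two barriers lie 0.1 kcal/mol apart; this step is itself among the 194 steps counted.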